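`COC[C:1]1=[CH:2][C@H:5](c2ccccc2)[S:6](=O)(=O)[CH2:3]1`

Let us start with what hangs where. Sulfur S6 carries two oxygens and sits in the ring between C5 and C3. C5 bears the phenyl group, C3 is a methylene, and the methoxymethyl group stands on C1, which is joined by the ring double bond to C2.

`COC[C:1]1=[CH:2][C@H:5](c2ccccc2)[S:6](=O)(=O)[CH2:3]1>>COC[C:1](/[CH:2]=[CH:5]\c1ccccc1)=[CH2:3].O=[S:6]=O`

The step drawn here, read from left to right, is a cheletropic loss of sulfur dioxide from a 3-sulfolene to a diene.

C5-S6 and C3-S6 break, C5-C2 and C1-C3 each rise to a double bond, and C2-C1 drops to a single bond.

What would we expect from the structures alone? The forecaster reasoned that two strong carbon-sulfur bonds had to stretch at once. The phenyl group on C5 should ease the climb by conjugating with the forming double bond. The forecaster thought an inward turn of that phenyl group would cost part of this benefit. The methoxymethyl group should be close to neutral. For the overall balance, the forecaster argued that losing two carbon-sulfur bonds for only one new pi bond would be clearly uphill in electronic energy. It reasoned that the phenyl conjugation would help, and it judged that the cis geometry would twist that conjugation and reduce the help.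

Now we need energies on the board. The level is ωB97M-V/def2-TZVP//B3LYP-D3(BJ)/def2-SVP in the gas phase and the energies are given in electronic energy, unless something else is named; a barrier is counted from the reactant at its lowest located minimum.

The calculation gives the step a barrier in electronic energy above the reactant at its lowest located minimum at ωB97M-V/def2-TZVP//B3LYP-D3(BJ)/def2-SVP in the gas phase that comes to 34.7 kcal/mol. On the height of this climb, the blind forecast of 36.0 kcal/mol for the barrier in electronic energy above the reactant at its lowest located minimum at ωB97M-V/def2-TZVP//B3LYP-D3(BJ)/def2-SVP in the gas phase was 1.3 kcal/mol too high, which counts as a hit.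

We can now walk through the kinds of energy. With zero-point energy included, the step shows a barrier in electronic energy with zero-point energy above the reactant at its lowest located minimum at ωB97M-V/def2-TZVP//B3LYP-D3(BJ)/def2-SVP in the gas phase that comes to 32.8 kcal/mol.

The enthalpy of activation is the enthalpy difference between the saddle point and the reactant, which includes the electronic energy, the zero-point energy, the thermal energy of the molecule and the pressure-volume term.

Here we write down a barrier in enthalpy above the reactant at its lowest located minimum at ωB97M-V/def2-TZVP//B3LYP-D3(BJ)/def2-SVP in the gas phase that comes to 33.1 kcal/mol. Free energy comes next, and the step has a barrier in free energy (harmonic, 1 atm) above the reactant at its lowest located minimum at ωB97M-V/def2-TZVP//B3LYP-D3(BJ)/def2-SVP in the gas phase that comes to 32.6 kcal/mol. Once the treatment of the low modes changes, we arrive at a barrier in free energy (low modes after Grimme, 1 atm) above the reactant at its lowest located minimum at ωB97M-V/def2-TZVP//B3LYP-D3(BJ)/def2-SVP in the gas phase that comes to 32.3 kcal/mol. Moving the standard state brings us to a barrier in free energy (harmonic, 1 M) above the reactant at its lowest located minimum at ωB97M-V/def2-TZVP//B3LYP-D3(BJ)/def2-SVP in the gas phase that comes to 32.6 kcal/mol. The low-mode treatment under that standard state leaves us with a barrier in free energy (low modes after Grimme, 1 M) above the reactant at its lowest located minimum at ωB97M-V/def2-TZVP//B3LYP-D3(BJ)/def2-SVP in the gas phase that comes to 32.3 kcal/mol.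

From where do we count? So far every barrier has started at the reactant at its lowest located minimum. The minimum at the reactant end of the path is a starting point of its own. Counted from it, the step has a barrier in electronic energy above the minimum at the reactant end of the path at ωB97M-V/def2-TZVP//B3LYP-D3(BJ)/def2-SVP in the gas phase that comes to 32.8 kcal/mol.

Where does the step lead? The path ends with a reaction energy in electronic energy between the minima at the two ends of the path at ωB97M-V/def2-TZVP//B3LYP-D3(BJ)/def2-SVP in the gas phase that comes to 15.1 kcal/mol. We also note a reaction energy in electronic energy between the minima at the two ends of the path at B3LYP-D3(BJ)/def2-SVP in the gas phase that comes to 2.3 kcal/mol. The board carries a reaction energy in electronic energy between the separate, relaxed molecules of the two sides at ωB97M-V/def2-TZVP//B3LYP-D3(BJ)/def2-SVP in the gas phase that comes to 21.2 kcal/mol. The blind forecast of 11.0 kcal/mol for the reaction energy in electronic energy between the separate, relaxed molecules of the two sides at ωB97M-V/def2-TZVP//B3LYP-D3(BJ)/def2-SVP in the gas phase was 10.2 kcal/mol too low.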